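`Br[C:4]([CH:6]=[CH2:3])=[CH2:8].C1CC1[CH:5]=[O:1]`

Take the bonds that have to be made, C3-C5 and C8-O1, and read them off the reaction as drawn: `Br[C:4]([CH:6]=[CH2:3])=[CH2:8].C1CC1[CH:5]=[O:1]>>Br[C:4]1=[CH:6][CH2:3][C@@H:5](C2CC2)[O:1][CH2:8]1`. As drawn, from left to right, this step is a hetero-Diels-Alder reaction of a diene with a heterodienophile.

What are the two molecules? The diene is `[CH2:3]=[CH:6][C:4](=[CH2:8])Br`, a chain of four carbons with two carbon-carbon double bonds, C3-C6 and C4-C8, joined through the single bond C6-C4. Both ends of that chain, C3 and C8, are methylene carbons. Bromine sits on C4, an inner carbon of the diene, and the other inner carbon, C6, carries one hydrogen. The heterodienophile is `[O:1]=[CH:5]C1CC1`, an aldehyde: C5 is the carbonyl carbon, with one hydrogen and a cyclopropyl group on it, and O1 is the carbonyl oxygen.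

Which end of the diene goes to which end of the carbonyl group? As drawn, the methylene end C3, attached to C6, meets the carbon C5, and the methylene end C8, attached to the bromine-bearing C4, meets O1. And the existing bonds? C3-C6 drops to a single bond, C4-C8 drops to a single bond, and C5-O1 drops to a single bond, while C6-C4 rises to a double bond. Does any bond break outright? No: these four change order and stay in place. At the saddle point the reacting atoms form a ring of six atoms, and the shape of the transition state is exo.

The product, `Br[C:4]1=[CH:6][CH2:3][C@@H:5](C2CC2)[O:1][CH2:8]1`, has a new six-membered ring of five carbons and one oxygen. Its ring double bond is C6-C4, with the bromine on C4, and C5 now bears O1, C3, its hydrogen and the intact cyclopropyl group.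

The geometries come from B3LYP-D3(BJ)/def2-SVP; the barriers, electronic energies in the gas phase, count from the separated molecules. Between B3LYP-D3(BJ)/def2-SVP and B3LYP-D3(BJ)/def2-TZVP this step's barrier moves by +2.9 kcal/mol: from 26.0 kcal/mol to 28.9 kcal/mol. Over 638 steps of the class, computed alike, that change has a median of +3.9 kcal/mol; its middle eight tenths run from +3.0 kcal/mol to +4.9 kcal/mol: this step lies under the lower end of that span. Add the class's median to a barrier at B3LYP-D3(BJ)/def2-SVP: in eight of ten or more of these steps the sum lay within 1.0 kcal/mol of the barrier at B3LYP-D3(BJ)/def2-TZVP; on a next step of the class allow for as much. For this step the sum is 29.9 kcal/mol and the barrier at B3LYP-D3(BJ)/def2-TZVP 28.9 kcal/mol: 1.0 kcal/mol apart, within the allowance.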